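`CS[c:7]1o[cH:3][cH:6][cH:8]1.C1COC([CH:2]=[O:4])O1`

The question: what does one exchanged group do to the barrier and to the transition state of a ring-forming addition of a substituted furan to an aldehyde?

The single change is the group on C2: 1,3-dioxolan-2-yl in one member, 2-chlorophenyl in the other. The first member is drawn as `CS[c:7]1o[cH:3][cH:6][cH:8]1.C1COC([CH:2]=[O:4])O1>>CS[C@@:7]12O[C@@H:3]([CH:6]=[CH:8]1)[C@@H:2](C1OCCO1)[O:4]2`, and the second has the same furan, `CS[c:7]1[cH:8][cH:6][cH:3]o1`, with `[O:4]=[CH:2]c1ccccc1Cl` as its aldehyde. C2 is the aldehyde carbon, doubly bonded to O4. In the furan, C3 and C7 are the two ring carbons bonded to the ring oxygen, and C7 also carries the sulfur. Reading the two sides of the arrow, C3-C2 forms, C7-O4 forms, C2-O4 drops to a single bond, C3-C6 drops to a single bond, C8-C7 drops to a single bond and C6-C8 rises to a double bond. The reacting atoms form a ring of six atoms at the transition state, endo in both members. The exchanged group stands on an atom that gains a bond.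

What is open can be put as questions. How high is the barrier in each member? How long are the new bonds at each transition state? Where does each reaction end?

For the energies, energies are given in electronic energy at ωB97M-V/def2-TZVP//B3LYP-D3(BJ)/def2-SVP in the gas phase and a barrier is counted from the separated molecules, unless something else is named. In the calculation, going from the 2-chlorophenyl member to the 1,3-dioxolan-2-yl member lowers the barrier in electronic energy above the separated molecules at ωB97M-V/def2-TZVP//B3LYP-D3(BJ)/def2-SVP in the gas phase by 4.2 kcal/mol, from 18.1 kcal/mol to 13.9 kcal/mol.

Now the transition states. The group stands on C2. The bond to ask about next is C3-C2, the new bond at that atom. The calculation finds that C3-C2 at the transition state of the 2-chlorophenyl member, 1.77 Å, is longer than that bond at the transition state of the 1,3-dioxolan-2-yl member, 1.71 Å. The other new bond, C7-O4, closes at O4, the atom bonded to C2. The optimised structures show that C7-O4 at the transition state of the 2-chlorophenyl member, 2.05 Å, is shorter than that bond at the transition state of the 1,3-dioxolan-2-yl member, 2.13 Å.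

Distances are one measure of the new bonds; bond order is the other, and by bond order is meant the Wiberg bond order in the IAO basis, at B3LYP-D3(BJ)/def2-SVP. Which of the two new bonds has come further in each member? For the one, at the transition state of the 2-chlorophenyl member, C7-O4 is less advanced than C3-C2; for the other, at the transition state of the 1,3-dioxolan-2-yl member, C7-O4 is less advanced than C3-C2. How do the members compare in these shares? The two members are about the same in the share of its change in bond order that C3-C2 has made and the share of its change in bond order that C7-O4 has made, all at the transition state. Along the path, the transition state is central in both members.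

Where does each reaction end? On the product side, the reaction energy in electronic energy between the separate, relaxed molecules of the two sides at ωB97M-V/def2-TZVP//B3LYP-D3(BJ)/def2-SVP in the gas phase for the 1,3-dioxolan-2-yl member, -3.4 kcal/mol, is lower than that for the 2-chlorophenyl member, 0.2 kcal/mol. The calculation also has a second pair of barriers, and the barrier in electronic energy above the separated molecules at B3LYP-D3(BJ)/def2-SVP in the gas phase for the 2-chlorophenyl member, 16.7 kcal/mol, is higher than that for the 1,3-dioxolan-2-yl member, 9.9 kcal/mol.

Which distance at the transition state goes along with the barrier in this pair?

In this pair the lower barrier in electronic energy above the separated molecules at ωB97M-V/def2-TZVP//B3LYP-D3(BJ)/def2-SVP in the gas phase goes with the longer C7-O4 distance at the transition state.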